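The question: which bonds change in the step `C=[C:1]1C[CH:6]1/[CH:5]=[N:7]/C>>C=[C:1]1C[CH:6]=[CH:5][N:7]1C`, and how high is its barrier? The reactant is a methylenecyclopropane with an imine as its ring substituent. C1 is the ring carbon that bears the exocyclic methylene group, and it is bonded within the three-membered ring to C6 and to an unlabelled ring methylene carbon. C6 is the neighbouring ring carbon; it bears one hydrogen and the imine carbon C5. C5 bears one hydrogen and is double-bonded to N7. N7 carries a methyl group. Reactant and product are isomers, and neither has a formal charge as drawn. Steps of two public data sets, computed anew, with the same pattern of forming, breaking and order-changing bonds between the same elements make up its class. In the reactant, C1 and N7 are three bonds apart, along the chain through C6 and C5. In this step, C1-N7 forms as a new bond. C6-C1 breaks, and the three-membered ring opens. C6-C5 rises to a double bond. C5-N7 drops to a single bond. The exocyclic methylene group on C1, the methyl group on N7 and the hydrogens on C5 and C6 stay in place as drawn, and the unlabelled methylene carbon stays bonded to both C1 and C6. The product, `C=[C:1]1C[CH:6]=[CH:5][N:7]1C`, has a new five-membered ring that holds N7, C1, the unlabelled methylene carbon, C6 and C5, with its ring double bond between C5 and C6. N7 now bears three single bonds, to C1, C5 and the methyl group, and C1 now bears N7 beside its exocyclic methylene group. Gas phase, electronic energies, barriers from the minimum at the reactant end of the path; the geometries come from B3LYP-D3(BJ)/def2-SVP. Between M06-2X/def2-TZVP and ωB97M-V/def2-TZVP this step's barrier moves by -2.2 kcal/mol: from 58.8 kcal/mol to 56.6 kcal/mol. The class's own record, 282 steps computed alike: a median move of -0.1 kcal/mol, eight of ten from -0.8 kcal/mol to +1.0 kcal/mol: this step lies under the lower end of that span. A small median move, -0.1 kcal/mol: what counts on a next step of this class computed alike is the allowance, 1.1 kcal/mol around the barrier at M06-2X/def2-TZVP with the median added: it held in eight of ten or more of these steps. For this step the sum did not come within the allowance: 58.7 kcal/mol, 2.1 kcal/mol from its barrier at ωB97M-V/def2-TZVP; without the median added the miss is 2.2 kcal/mol; this step is itself among the 282 steps counted.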